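The forecaster pictured the reacting atoms as one ring reorganizing in a single motion. What do the drawn structures themselves say? In `C[CH2:7][CH2:2][N:5]1C[CH2:4]1` the propyl chain hangs on the nitrogen of a three-membered ring. C2-N5 breaks, C7-H7 breaks, C4-H4 breaks, and H7-H4 forms as a new bond. C7-C2 rises to a double bond and N5-C4 rises to a double bond. The products are `C=CC`, `[H][H]` and `C1=NC1`, and the six reacting atoms close a ring at the transition state.

What would have to be known to guess the barrier? The forecaster reasoned that three sigma bonds would have to be given up at once against one new sigma bond and two pi bonds. It reasoned that expelling dihydrogen should be costly, since the two hydrogens would have to come very close while still partly held by carbons lying apart. The forecaster thought that the small ring would offer no relief, because it would survive and take on a double bond. The methyl group on C7 and the lone pair on nitrogen were expected to help only mildly. The forecaster concluded that the climb should be high. It reasoned that the transition state should lie well along the path. The forecaster expected both breaking bonds to hydrogen to be considerably stretched, and it expected the one on the ring carbon to be the longer because the new ring would form reluctantly.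

Where do the atoms stand at the saddle point? The starting geometry has a C7-H7 distance of 1.10 Å at the reactant end of the path and a C4-H4 distance of 1.10 Å. The calculation then gives H7-H4 at 0.90 Å and C7-H7 at 1.60 Å and C2-N5 at 2.23 Å and C4-H4 at 1.57 Å at the transition state. Is this a true saddle point, and what moves in it? The calculation finds a single imaginary frequency of 878i cm-1, and of the stretching of the four forming and breaking bonds in the imaginary mode, C4-H4 makes up 47%.

How far have the bonds changed? A convention is needed here: by bond order is meant the Wiberg bond order in the IAO basis, by charge the IAO charge, at B3LYP-D3(BJ)/def2-SVP. With that fixed, the four forming and breaking bonds have made 67% of their change in bond order on average at the transition state, and C7-H7, C2-N5 and C4-H4 are about equally far along at the transition state. As for the course of the path, along the path the bonds change in one stage.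

How high is the climb? Again a convention: unless something else is named, an energy here is an electronic energy at ωB97M-V/def2-TZVP on geometries from B3LYP-D3(BJ)/def2-SVP in the gas phase, and a barrier is counted from the minimum at the reactant end of the path. The calculation gives a barrier of 91.5 kcal/mol in electronic energy above the minimum at the reactant end of the path at ωB97M-V/def2-TZVP//B3LYP-D3(BJ)/def2-SVP in the gas phase. The far end of the path answers with a reaction energy of 57.0 kcal/mol in electronic energy between the minima at the two ends of the path at ωB97M-V/def2-TZVP//B3LYP-D3(BJ)/def2-SVP in the gas phase.

Now the guesses, one at a time. On the height: the blind forecast of 80.0 kcal/mol for the barrier in electronic energy above the minimum at the reactant end of the path at ωB97M-V/def2-TZVP//B3LYP-D3(BJ)/def2-SVP in the gas phase came out 11.5 kcal/mol too low. On the chain hydrogen: the blind forecast of 1.45 Å for C7-H7 at the transition state came out 0.15 Å too short, which counts as a hit. On the ring hydrogen: the forecast of 1.50 Å for C4-H4 came out 0.07 Å too short, which counts as a hit. On the place of the saddle point along the path: the blind forecast that the transition state would be late holds: this is a late transition state.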